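Which bonds have to be made and broken to get from one side to the other of `O=[N+]([O-])c1cccc(/[CH:7]=[CH:2]/[CH2:5][SiH3:9])c1>>O=[N+]([O-])c1cccc([C@H:7]([CH:2]=[CH2:5])[SiH3:9])c1`?

As drawn, from left to right, this step is a 1,3-silyl shift of an allylsilane.

The bond to make is Si9-C7, and the bond to break is Si9-C5. Two further bonds change their order: C5-C2 rises to a double bond, and C2-C7 drops to a single bond.

Now take the reacting atoms one at a time in the reactant. Si9 is a silicon atom with three hydrogens, and its one bond to carbon goes to C5. C5 is a methylene carbon, joined to Si9 and, by a single bond, to C2. C2 bears one hydrogen and stands in the middle of a three-carbon chain. C7 is the other end of that chain: it bears one hydrogen, a double bond to C2 and a bond to a benzene ring. The double bond between C2 and C7 is drawn E, with the benzene ring on C7 and C5 on C2 on opposite sides of it. The ring carries a nitro group, drawn with a positive nitrogen and a negative oxygen, and that group stands meta to the ring carbon that bears C7. The ring and the nitro group have no bond among those that change.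

What is new in the product is a terminal vinyl group, with C5 as its methylene end, and a stereocentre at C7, which bears a hydrogen, the silyl group, the vinyl group and the nitro-substituted ring, drawn as one enantiomer.

B3LYP-D3(BJ)/def2-SVP, gas phase, for energies, geometries and harmonic frequencies alike; in this class one molecule passes through the saddle point, and both barriers count from the reactant at its lowest located minimum. Vibrations keep half a quantum each even at absolute zero: the zero-point energy; its change on the way to the saddle point goes into the barrier. A correction of -1.0 kcal/mol leads from 47.4 kcal/mol in electronic energy to 46.4 kcal/mol with zero-point energy. 145 reactions of the class are counted: their median correction is -1.1 kcal/mol, and four of five run from -1.3 kcal/mol to -0.9 kcal/mol. Among these reactions a correction of -1.1 kcal/mol brought the electronic barrier to the one with zero-point energy, within a margin of 0.2 kcal/mol, in at least four cases in five. For this reaction the median correction gives 46.3 kcal/mol, the computed barrier 46.4 kcal/mol: a gap of 0.1 kcal/mol, inside the margin.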